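The step as drawn: `c1c(C(F)(F)F)c2c(nc1-c1ccccc1)n(nc2N)Cc1cn(-c2cc(c(OC[CH:1]=[CH2:3])[c:8]c2)[N+]([O-])=O)nn1>>n1n(c2nc(-c3ccccc3)cc(c2c1N)C(F)(F)F)Cc1cn(-c2c[c:8]3[CH2:3][CH:1]COc3c(c2)[N+]([O-])=O)nn1`. C8 is a ring carbon with an unpaired electron, and the ring carbon next to it bears the allyloxy group. The next ring carbon along carries the nitro group. In the allyl chain, C1 is the internal alkene carbon and C3 the terminal methylene.

Which bonds change? C3-C8 forms, and C3-C1 becomes single. In the product the unpaired electron sits on C1.

The drawing shows an attack of an aryl radical on an allyl group that closes a six-membered ring.

What would one expect from these structures? The forecaster reasoned that an aryl radical was very reactive and that addition to the terminal carbon would be strongly exothermic. The forecaster thought that the cost would come from geometry: the short tether would have to twist to bring C3 to the in-plane orbital at C8. The ether oxygen should also give up part of its conjugation with the ring. Freezing the allyl rotors should add a further free energy cost. For the forming bond, the forecaster expected an early transition state, with C3-C8 well beyond a normal single bond. Ring constraints should pull it slightly in.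

How long are the two bonds at the transition state? The optimised structure shows a C3-C8 length of 2.33 Å in the transition structure, beside C3-C1 at 1.35 Å at the transition state. The forecast of 2.30 Å for C3-C8 lay 0.03 Å too short. For comparison, the computation yields C3-C1 at 1.32 Å at the reactant end of the path. The other side of the step shows C3-C8 at 1.51 Å at the path's end and C3-C1 at 1.48 Å at the end of the path.

How high does the barrier lie? Gas-phase free energy (Grimme's treatment of low modes, 298 K, 1 atm) is meant, counted from the minimum on the reactant side. Energies and structures were computed with a neural network potential named OrbMol v2. This step has a 5.6 kcal/mol barrier. The blind forecast of 8.0 kcal/mol for the barrier ended up 2.4 kcal/mol too high. A single initial conformer stands behind the barrier.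

Where does the step finish? The calculation yields a -37.6 kcal/mol reaction energy from one end of the path to the other. The potential imitates ωB97M-V/def2-TZVPD.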